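Notes on this step, for later. Start at the reactant end, where every bond is still as drawn: `[O-:8][NH+:1]=[CH2:2].C[C:7](=O)[C:4](N)=O>>C[C:7](=O)[O:8][NH:1][CH2:2][C:4](N)=O`.

The small partner, `[O-:8][NH+:1]=[CH2:2]`, is a chain of three heavy atoms: C2 double-bonded to N1, and N1 single-bonded to O8, with a formal plus on N1 and a formal minus on O8. The other partner, `C[C:7](=O)[C:4](N)=O`, has two carbonyl carbons joined directly. C7 carries the methyl group and its oxygen; C4 carries the amide nitrogen and its oxygen.

Now read the product, `C[C:7](=O)[O:8][NH:1][CH2:2][C:4](N)=O`. Its backbone runs C7, O8, N1, C2, C4, and the formal charges are gone. C7 keeps its methyl group and its oxygen, C4 keeps the amide nitrogen and its oxygen, and N1 keeps its hydrogen. Bond by bond: C2-C4 forms, C7-O8 forms, C7-C4 breaks, and C2-N1 drops to a single bond. Two bonds form and one breaks.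

Open questions for this step: where does the transition state lie on the stretch in which the bonds change, how high is it, and do the two new bonds, C7-O8 and C2-C4, change together or one after the other?

Conventions, for when I reread this: what follows is electronic energy at B3LYP-D3(BJ)/def2-SVP in the gas phase wherever nothing else is named, with each barrier counted from the complex of the two partners. One more: the bond orders are of Wiberg's kind, in the IAO basis.

Now onto the path. The three pairs of atoms to watch are C2-C4, C7-O8 and C7-C4. 23% into the stretch of the path in which the bonds change, the electronic energy at B3LYP-D3(BJ)/def2-SVP in the gas phase stands at 27.2 kcal/mol above the complex of the two partners; C2-C4 is 2.63 Å long (bond order 0.03), C7-O8 is 1.87 Å long (0.30), C7-C4 is 1.68 Å long (0.80).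

The next place to look is the top of the climb. There the reacting atoms form a ring of five: C2, N1, O8, C7 and C4. Where does this saddle point sit? The transition state lies at 54% of the stretch of the path in which the bonds change, and judged by how far the bond changes have come, the transition state is central.

How high is it? The saddle point comes out with a barrier of 47.0 kcal/mol in electronic energy above the complex of the two partners at B3LYP-D3(BJ)/def2-SVP in the gas phase. Right beside that stands a barrier of 48.0 kcal/mol in electronic energy above the complex of the two partners at ωB97M-V/def2-TZVP//B3LYP-D3(BJ)/def2-SVP in the gas phase.

Back to the two new bonds: do they change together? Along the path C2-C4 lags behind C7-O8. For the place of each on the path, C7-O8 is half changed at 43% of the stretch of the path in which the bonds change, and C2-C4 is half changed at 66% of that stretch. And at the top of the climb? At the transition state, C7-O8 is further along than C2-C4. How many stages make up the path? The path runs in one stage.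

Past the top, look again at the same three pairs of atoms, now on the far side of the ring of five. 74% into the stretch of the path in which the bonds change, the electronic energy at B3LYP-D3(BJ)/def2-SVP in the gas phase stands at 32.4 kcal/mol above the complex of the two partners; C2-C4 is 2.12 Å long (bond order 0.59), C7-O8 is 1.45 Å long (0.92), C7-C4 is 2.24 Å long (0.14).

The point at 74% of that stretch is not the path's end: its energy stands 57.7 kcal/mol above the minimum at the product end of the path. The step as a whole has a -25.3 kcal/mol reaction energy in electronic energy between the minima at the two ends of the path at B3LYP-D3(BJ)/def2-SVP in the gas phase.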